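A forecaster working blind could see the two structures and the list of bonds that change, and no number from any calculation. The step as drawn is `C=[CH:1][CH:5]=[C:4]=N>>[H]/N=[CH:4]\[CH:5]=[C:1]=C`. On the left, C1 carries H1 and the terminal methylene group, C5 joins C1 to C4, and C4 is double-bonded to both C5 and the nitrogen. On the right, the former H1 sits on C4, C5 is double-bonded to C1, and C1 is double-bonded to the terminal methylene carbon. So C1-H1 breaks and C4-H1 forms, while C5-C1 rises to a double bond and C5-C4 drops to a single bond. H1 has to cross from C1 to C4 over C5, and at the transition state the reacting atoms C1, C5, C4 and H1 form a ring of four atoms.

The forecaster reasoned that the hydrogen would have to be nearly detached with the chain strongly distorted. It thought that no help from the neighbouring double bond would be available to the moving hydrogen. The forecaster argued that the cumulated bonds at C4 would soften this somewhat. It reasoned that C4 could accept the hydrogen and that a rigid chain would waste less reorganisation. The forecaster judged the cost of the shift to outweigh that relief. The forecaster assumed that the right-hand structure would lie above the left-hand one, since an allene should be less stable than a conjugated diene. It concluded that the transition state would be late. It expected C4-H1 to be a little shorter than C1-H1 at that point, with both stretched beyond a normal carbon-hydrogen distance.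

Now to the calculation. The path runs in one stage. What follows is electronic energy at ωB97M-V/def2-TZVP on geometries from B3LYP-D3(BJ)/def2-SVP in the gas phase wherever nothing else is named, with each barrier counted from the minimum at the reactant end of the path.

Then comes the height of the climb. Keeping the structures of the saddle point and of the minima on both sides as B3LYP-D3(BJ)/def2-SVP gave them, the barrier in electronic energy above the minimum at the reactant end of the path in the gas phase is 73.9 kcal/mol at B3LYP-D3(BJ)/def2-SVP, 77.7 kcal/mol at M06-2X/def2-TZVP and 76.9 kcal/mol at ωB97M-V/def2-TZVP. The blind forecast of 68.0 kcal/mol for the barrier in electronic energy above the minimum at the reactant end of the path at ωB97M-V/def2-TZVP//B3LYP-D3(BJ)/def2-SVP in the gas phase was 8.9 kcal/mol too low. The step as a whole carries a 6.6 kcal/mol reaction energy in electronic energy between the minima at the two ends of the path at ωB97M-V/def2-TZVP//B3LYP-D3(BJ)/def2-SVP in the gas phase.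

Next, the hydrogen itself. The bond it gives up starts from a C1-H1 distance of 1.10 Å at the reactant end of the path and stands at a C1-H1 distance of 1.45 Å at the transition state. The forecast of 1.46 Å for C1-H1 was 0.01 Å too long, which counts as a hit. The new bond finishes with a C4-H1 distance of 1.10 Å at the product end of the path. On the way there it passes through a C4-H1 distance of 1.43 Å at the transition state. The forecast of 1.38 Å for C4-H1 was 0.05 Å too short, which counts as a hit. C4-H1 at the transition state, 1.43 Å, and C1-H1, 1.45 Å, are about the same.

That leaves the question of how far the bonds have come. By bond order is meant the Wiberg bond order in the IAO basis, by charge the IAO charge, at B3LYP-D3(BJ)/def2-SVP. Around the moving hydrogen the calculation has C4-H1 with a bond order of 0.44 at the transition state and C1-H1 with a bond order of 0.43. In the carbon frame there are C5-C1 with a bond order of 1.49 and C5-C4 with a bond order of 1.34. C4-H1 has made 47% of its change in bond order, and C1-H1 has made 54% of its change in bond order. On average the two forming and breaking bonds stand at 51% of their change in bond order. The blind forecast that the transition state would be late does not hold: the transition state is central.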